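A: The step as drawn: `C[C:6]12CO[C:8]1(N)[N:7]2[CH3:5]>>C[C:6]1([CH3:5])CO[C:8](N)=[N:7]1`. The forecaster pictured a single rearrangement of the two-ring reactant.

B: What is joined to what?

A: In the reactant, C6 and C8 are shared by a three-membered ring with N7 and a four-membered ring with the ring oxygen. C5 is the methyl on N7, and the amino group stands on C8. C6-C8 breaks, C5-N7 breaks, C6-C5 forms and C8-N7 gains double-bond character. The product is a five-membered ring with two methyl groups on C6.

B: What electron flow did the forecaster have in mind?

A: The forecaster reasoned that the electrons of C6-C8 would attack the methyl carbon C5 from the backside, with N7 as the leaving group, but was mistaken about the side: C6 is itself bonded to N7 and can reach C5 only from the front. It argued that C8 would take on positive character with its oxygen, amino group and N7 as donors. The lone pair of N7 was thought to go straight into the new double bond to C8.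

B: And the height of the barrier?

A: The forecaster judged the substitution at a saturated methyl carbon to be the costly part. It expected the opening of two small rings and the new double bond to lower that cost, but it thought they could not remove it.

B: What of the transition state?

A: The forecaster pictured the methyl bridging N7 and C6, with the new bond still the longer of the two. The old bond to N7 should be stretched past a normal length. The step should run strongly downhill, yet the bond making at the methyl should stay hard, so the forecaster concluded that the transition state would be central.

B: How high is the barrier in the calculation?

A: Barriers are counted from the minimum at the reactant end of the path; unless something else is named they are given in electronic energy, in the gas phase, at M06-2X/def2-TZVP//B3LYP-D3(BJ)/def2-SVP. The overall step comes with a reaction energy in electronic energy between the minima at the two ends of the path at M06-2X/def2-TZVP//B3LYP-D3(BJ)/def2-SVP in the gas phase that comes to -54.5 kcal/mol. Its climb comes out as a barrier of 86.3 kcal/mol in electronic energy above the minimum at the reactant end of the path at M06-2X/def2-TZVP//B3LYP-D3(BJ)/def2-SVP in the gas phase. The blind forecast of 33.0 kcal/mol for the barrier in electronic energy above the minimum at the reactant end of the path at M06-2X/def2-TZVP//B3LYP-D3(BJ)/def2-SVP in the gas phase lies 53.3 kcal/mol under the calculated value.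

B: Is that one saddle point?

A: The optimised structure has a single imaginary frequency of 689i cm-1, and the path runs in one stage.

B: Where does the methyl stand between the two atoms?

A: For the new bond the computed pair is C6-C5 at 1.53 Å at the product end of the path and C6-C5 at 1.91 Å at the transition state. The forecast of 2.15 Å for C6-C5 is 0.24 Å longer than the calculated value. The old bond to nitrogen comes as C5-N7 at 1.45 Å at the reactant end of the path and C5-N7 at 1.82 Å at the transition state. The forecast of 1.95 Å for C5-N7 is 0.13 Å longer than the calculated value and counts as a hit.

B: And the ring bond between C6 and C8?

A: In the calculation it stands at C6-C8 at 1.50 Å at the reactant end of the path and C6-C8 at 1.49 Å at the transition state.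

B: How is the motion shared out over the three bonds?

A: C5-N7 makes up 48% of the stretching of the three forming and breaking bonds in the imaginary mode, and C6-C5 makes up 44% of the stretching of the three forming and breaking bonds in the imaginary mode. C6-C8 makes up 9% of the stretching of the three forming and breaking bonds in the imaginary mode.

B: What do the atoms carry, and how far has each bond come?

A: By bond order is meant the Wiberg bond order in the IAO basis, by charge the IAO charge, at B3LYP-D3(BJ)/def2-SVP. The nitrogen has the pair N7 with a charge of -0.28 e at the reactant end of the path and N7 with a charge of -0.40 e at the transition state. For the methyl carbon the pair is C5 with a charge of -0.28 e at the reactant end of the path and C5 with a charge of -0.27 e at the transition state. The structure has a bond order of 0.48 for C6-C5, a bond order of 0.53 for C5-N7 and a bond order of 0.85 for C6-C8. C6-C5 has covered 47% of the way to its product bond order, and C5-N7 has covered 48% of the way to its product bond order. C6-C8 has covered 2% of the way to its product bond order. The three forming and breaking bonds have made 33% of their change in bond order on average. The blind forecast that the transition state would be central does not hold: this is an early transition state.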